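In `C1CCC(C[S:3][O:4][CH2:1][C:9]#[CH:7])C1>>C1CCC(C[S@:3]([CH:7]=[C:9]=[CH2:1])=[O:4])C1`, C7-S3 has to be made and C1-O4 has to be broken. The step drawn here, read from left to right, is a [2,3]-sigmatropic rearrangement of a propargylic sulfenate to an allenyl sulfoxide. On the left stands the sulfenate, a chain with S3 bound to O4, O4 bound to C1, C1 bound to C9, and a carbon-carbon triple bond between C9 and C7. C7 is the terminal alkyne carbon and carries one hydrogen, and C1 is a methylene carbon. S3 has one further partner, a methylene group that links it to a cyclopentane ring of five carbons. On the right stands the sulfoxide, where S3 holds three groups: O4, C7 and that same methylene group. The new bond C7-S3 ties sulfur to the end of the former alkyne. With C1-O4 lost, O4 is bound to sulfur alone, and O4-S3 rises to a double bond. C9-C1 also rises to a double bond. C7-C9 is triple on the left and double on the right, and C9 is now the middle carbon of an allene with C7 and C1 as its ends. The sulfur of the product is drawn as a stereocentre with its configuration specified. S3, O4, C1, C9 and C7 make up the ring of five atoms at the transition state. Both levels are run on one set of geometries, from B3LYP-D3(BJ)/def2-SVP; the comparison is of electronic energies in the gas phase; by reaction energy is meant the difference between the reactant and the product, each at its lowest located minimum. At B3LYP-D3(BJ)/def2-SVP this step's reaction energy is 5.1 kcal/mol; at ωB97M-V/def2-TZVP it is -2.8 kcal/mol: a shift of -7.9 kcal/mol; the reaction energy's sign turns between the two levels. In this class, with 89 steps counted, the shift has a median of -7.8 kcal/mol, eight of ten from -9.2 kcal/mol to -6.7 kcal/mol; this step, one of those counted, lies inside that span. For a further step in this class, take 7.8 kcal/mol off the value at B3LYP-D3(BJ)/def2-SVP, and the result estimates its reaction energy at ωB97M-V/def2-TZVP, allowing 1.4 kcal/mol, as far as that span reaches from the median; the margin tells how well the one level can stand in for the other in this class, not how accurate either is. On this step: 5.1 kcal/mol less 7.8 kcal/mol gives -2.7 kcal/mol, where ωB97M-V/def2-TZVP gives -2.8 kcal/mol; 0.1 kcal/mol apart, inside the margin.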